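Two bonds have to be made in `CC[C:2]1=[CH:1][CH:3]=[CH:4]C1.FC[CH:6]=[O:8]>>CC[C@@:2]12C[C@@H:4]([CH:3]=[CH:1]1)[O:8][C@@H:6]2CF`: C2-C6 and C4-O8. Nothing has to break outright. In the same step, C2-C1 drops to a single bond, C3-C4 drops to a single bond, C6-O8 drops to a single bond, and C1-C3 rises to a double bond.

As drawn, from left to right, this step is a hetero-Diels-Alder reaction of a diene with a heterodienophile.

What do the structures themselves settle? The diene is a five-membered ring with an ethyl group on C2 and a methylene carbon between C2 and C4. The other partner has a carbonyl group, with C6 as its carbon and O8 as its oxygen, and C6 carries a fluoromethyl group. In the product the methylene carbon bridges C2 and C4, and C1 and C3 share the double bond.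

The drawing leaves the energy open, so what has to be known about the calculation itself? The saddle point and the minima on both sides were optimised at B3LYP-D3(BJ)/def2-SVP. At the saddle point the reacting atoms form a ring of six atoms, and the shape is exo. Every other level here is a single point on those same structures. How far does the barrier depend on the level, with the structures held fixed? And what becomes of the reaction energy?

The setting, unless another is named: electronic energy, B3LYP-D3(BJ)/def2-SVP, the gas phase, with a barrier measured from the separated molecules.

What does a different functional on the same basis set do to the barrier? Here, with B3LYP-D3(BJ)/def2-SVP as the reference, PBE0-D3(BJ)/def2-SVP//B3LYP-D3(BJ)/def2-SVP gives a barrier, counted from the separated molecules, that is 2.5 kcal/mol lower, in electronic energy in the gas phase. And if that second functional stays while the basis set is changed? In the calculation, with B3LYP-D3(BJ)/def2-SVP as the reference, PBE0-D3(BJ)/def2-TZVP//B3LYP-D3(BJ)/def2-SVP gives a barrier, counted from the separated molecules, that is 1.5 kcal/mol higher, in electronic energy in the gas phase. What of a third functional on that same basis set? Then, with B3LYP-D3(BJ)/def2-SVP as the reference, ωB97M-V/def2-TZVP//B3LYP-D3(BJ)/def2-SVP gives a barrier, counted from the separated molecules, that is 4.8 kcal/mol higher, in electronic energy in the gas phase.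

A shift is still only a difference, and that leaves the barriers themselves, taken in the same order of levels. What height belongs to the level of the geometry? The step has a barrier that comes to 14.8 kcal/mol in electronic energy above the separated molecules at B3LYP-D3(BJ)/def2-SVP in the gas phase. What stands in its place with the second functional? The calculation arrives at a barrier that comes to 12.3 kcal/mol in electronic energy above the separated molecules at PBE0-D3(BJ)/def2-SVP//B3LYP-D3(BJ)/def2-SVP in the gas phase. With the basis set changed, what height appears? The step carries a barrier that comes to 16.3 kcal/mol in electronic energy above the separated molecules at PBE0-D3(BJ)/def2-TZVP//B3LYP-D3(BJ)/def2-SVP in the gas phase. And with the third functional? The saddle point carries a barrier that comes to 19.6 kcal/mol in electronic energy above the separated molecules at ωB97M-V/def2-TZVP//B3LYP-D3(BJ)/def2-SVP in the gas phase.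

The other end of the path needs the same questions: how much energy separates the two sides, level by level? The series opens with a reaction energy of -12.9 kcal/mol in electronic energy between the separate, relaxed molecules of the two sides at B3LYP-D3(BJ)/def2-SVP in the gas phase. Next stands a reaction energy of -21.0 kcal/mol in electronic energy between the separate, relaxed molecules of the two sides at PBE0-D3(BJ)/def2-SVP//B3LYP-D3(BJ)/def2-SVP in the gas phase. With the basis set changed comes a reaction energy of -14.9 kcal/mol in electronic energy between the separate, relaxed molecules of the two sides at PBE0-D3(BJ)/def2-TZVP//B3LYP-D3(BJ)/def2-SVP in the gas phase. The series closes on a reaction energy of -14.3 kcal/mol in electronic energy between the separate, relaxed molecules of the two sides at ωB97M-V/def2-TZVP//B3LYP-D3(BJ)/def2-SVP in the gas phase.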